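Which bonds change in the step `C[B:5](C)[CH2:3]/[CH:6]=[CH:8]/c1ccc([N+](=O)[O-])cc1>>C[B:5](C)[C@@H:8](c1ccc([N+](=O)[O-])cc1)[CH:6]=[CH2:3]`, what sits at the reacting atoms, and what barrier does the calculation give for this step?

The bond B5-C8 has to be made and the bond B5-C3 has to be broken. As drawn, from left to right, this step is a 1,3-borotropic shift of an allylboron compound. The reactant and the product are isomers: no atom is gained or lost between the two sides. In the reactant, boron B5 carries three carbon substituents: two methyl groups and the methylene carbon C3. C3 bears two hydrogens and is joined to C6. C6 is joined to C8 by a double bond drawn trans, with the C3 methylene on one side and the aromatic ring on the other. C6 and C8 each bear one hydrogen. The aromatic ring on C8 is a six-membered benzene ring with a nitro group para to C8. That nitro group is drawn with a positive nitrogen and a negative oxygen, so the molecule as a whole carries no net charge. The two methyl groups on B5, the benzene ring and the nitro group are the same on both sides of the reaction. Beside the two boron bonds, the carbon chain changes too: C3-C6 rises to a double bond and C6-C8 drops to a single bond. In the product `[CH2:3]=[CH:6][C@@H:8]([B:5](C)C)c1ccc([N+](=O)[O-])cc1`, C8 is a stereocentre drawn with one defined configuration, bearing B5, the aromatic ring, C6 and one hydrogen, and C3 is now a terminal methylene doubly bonded to C6.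

Counted from the reactant at its lowest located minimum: electronic energies, gas phase, geometries from B3LYP-D3(BJ)/def2-SVP throughout. 19.2 kcal/mol at B3LYP/def2-SVP, 16.2 kcal/mol at B3LYP-D3(BJ)/def2-SVP: this step's barrier moves by -3.0 kcal/mol between the two. In its class, 49 steps computed alike, the same change comes to -2.5 kcal/mol in the median and to between -3.0 kcal/mol and -1.6 kcal/mol in eight of ten: this step lies at the lower edge of that span. What to allow for on a next step of this class computed alike: 0.9 kcal/mol around the barrier at B3LYP/def2-SVP with the class's median added, as in eight of ten or more of these steps. This step's own sum, 16.7 kcal/mol, misses its barrier at B3LYP-D3(BJ)/def2-SVP by 0.5 kcal/mol: within the allowance; without the median added the miss is 3.0 kcal/mol; this step is itself among the 49 steps counted.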